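Student: Here is a step, `[H]/N=C(\C)[C:4](=C)/[C:3](=[CH:8]\C)[NH2:5]>>[H]/N=C(\C)[C:4](=C)[CH:8](C)[C-:3]=[NH2+:5]`: what happens in it, and what margin goes with its barrier?

Tutor: The bond to make is C4-C8 and the bond to break is C3-C4. This step is classed by the bonds that change in it: a carbon-carbon bond forms, a carbon-carbon bond breaks, a carbon-nitrogen single bond becomes a double bond and a carbon-carbon double bond becomes a single bond; the other members are steps that start from one molecule, taken from a public data set and computed anew, that share this pattern. The sorting looks at the changing bonds and at which of them share an atom, at nothing beyond in the molecule; the members hold up to 10 non-hydrogen atoms. The reactant is an open chain with no ring in it. C3 carries the amino group through N5 and stands in a double bond to C8, and C8 bears one hydrogen and a methyl group. C3 is also joined to C4, which bears a methylene end by a double bond and the carbon of an imine group; that imine carbon has a methyl group, and its nitrogen has one hydrogen. C3-N5 rises to a double bond and C3-C8 drops to a single bond. At the saddle point C3, C4 and C8 form a three-membered ring of the reacting atoms, with N5 outside it. In the product, C8 bears C4 beside C3, its hydrogen and its methyl group. C3 has two neighbours, C8 and N5, and is drawn with a formal negative charge; N5, with its two hydrogens, is drawn with a formal positive charge. In this class one molecule passes through the saddle point; its barriers here are measured from the minimum at the reactant end of the path, at B3LYP-D3(BJ)/def2-SVP, gas phase, on that level's own geometries and harmonic frequencies. The zero-point energy is the vibrational energy left at absolute zero; the saddle point's share less the starting point's is added to the electronic barrier. -2.2 kcal/mol: that is the correction of this step, whose barrier is 64.9 kcal/mol in electronic energy and 62.7 kcal/mol with zero-point energy. Counted over 110 of the class's steps, the correction has a median of -2.0 kcal/mol; the middle four fifths reach from -2.6 kcal/mol to -1.6 kcal/mol; the step told here lies inside that range. The rule to carry over: electronic barrier less 2.0 kcal/mol gives the barrier with zero-point energy, within 0.6 kcal/mol for at least four in five counted steps. Checked on this step itself: 62.9 kcal/mol from the rule, 62.7 kcal/mol from the calculation, a distance of 0.2 kcal/mol, inside the margin.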